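Which bonds are made and broken in `[CH:6]#[N+:7][NH-:1].CC(C)(C)[CH:3]=[CH2:8]>>CC(C)(C)[C@@H:3]1[NH:1][N:7]=[CH:6][CH2:8]1`, and how high is its barrier?

Two bonds have to be made, C6-C8 and N1-C3, and the drawing shows none broken outright: C6-N7 drops to a double bond and C8-C3 drops to a single bond. The step drawn here, read from left to right, is a 1,3-dipolar cycloaddition of a nitrile imine to an alkene.

Take the left-hand molecule, `[CH:6]#[N+:7][NH-:1]`, atom by atom. It is a chain of three heavy atoms: C6, N7 and N1. C6 is the carbon end of the chain and bears one hydrogen, and a triple bond joins it to N7. N7 bears no hydrogen and carries the formal positive charge. N1 is the other end; it bears one hydrogen and carries the formal negative charge, and a single bond joins it to N7.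

The partner, `[CH2:8]=[CH:3]C(C)(C)C`, is a terminal alkene. C8 is its methylene end, with two hydrogens. C3 is the inner alkene carbon, with one hydrogen and a tert-butyl group, whose central carbon bears three methyl groups and has no bond that changes.

The labels say which end of the chain meets which alkene carbon: C6 pairs with the methylene end C8, and N1 pairs with C3, the carbon that carries the tert-butyl group. At the saddle point the reacting atoms C6, N7, N1, C3 and C8 form a ring of five atoms.

The product, `CC(C)(C)[C@H:3]1[CH2:8][CH:6]=[N:7][NH:1]1`, is a five-membered ring closed by the new bonds C6-C8 and N1-C3, and both formal charges are gone. C6 now has its hydrogen and a double bond to N7, N1 has its hydrogen and two single bonds, C8 is a ring methylene, and C3 is a stereocentre bearing hydrogen and the tert-butyl group.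

In this class two molecules meet at the saddle point; level, geometries and harmonic frequencies: B3LYP-D3(BJ)/def2-SVP; ideal gases, 298.15 K, 1 atm each; barriers count from the separated molecules. From electronic to Gibbs free energy a barrier adds three changes: zero-point energy, thermal enthalpy, and entropy times minus the temperature. This reaction's barrier: 4.2 kcal/mol in electronic energy, 17.2 kcal/mol in free energy; the correction is +13.0 kcal/mol. By itself the entropy term is +12.4 kcal/mol: two molecules that moved freely are one unit at the saddle point, and that motion is now vibration. 176 reactions counted for the class: a median correction of +13.2 kcal/mol, four in five between +12.5 kcal/mol and +14.3 kcal/mol; here it lies inside that range. Among these reactions a correction of +13.2 kcal/mol brought the electronic barrier to the one in free energy, within a margin of 1.1 kcal/mol, in at least four cases in five. 4.2 kcal/mol plus 13.2 kcal/mol makes 17.4 kcal/mol; computed: 17.2 kcal/mol; the gap, 0.2 kcal/mol, lies inside the margin.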